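Nine reacting atoms make up the ring at the saddle point, and it pays to trace them one by one before asking about any energy. The whole step is `[CH3:8][CH2:4][OH:2].[NH2:6][O:7][CH:10]=[CH2:9]>>[CH2:8]=[CH2:4].[CH3:9]/[CH:10]=[O+:7]\[NH-:6].[OH2:2]`. The two partners are `[CH3:8][CH2:4][OH:2]` and `[NH2:6][O:7][CH:10]=[CH2:9]`.

What has to happen in the alcohol? C4-O2 breaks and C8-H8 breaks, while C4-C8 rises to a double bond; what is left of the carbon chain is `[CH2:8]=[CH2:4]`. What becomes of the two pieces that leave it? O2 takes a hydrogen from nitrogen: N6-H6 breaks and O2-H6 forms, giving `O`. H8 goes to the terminal carbon of the vinyl group, where H8-C9 forms. Inside that partner C10-C9 drops to a single bond and C10-O7 rises to a double bond. The third product, `[CH3:9]/[CH:10]=[O+:7]\[NH-:6]`, is drawn with a positive formal charge on O7 and a negative one on N6. Three bonds break, two bonds form, and two neutral molecules become three.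

How high does such a step lie, and how much does the answer depend on the level that is asked? Before any number, the convention has to be fixed: barriers are counted from the separated molecules; unless something else is named they are given in electronic energy, in the gas phase, at B3LYP-D3(BJ)/def2-SVP. That is also the level at which the saddle point and the minima were optimised; every other level enters as a single point on those geometries.

What does the geometry's own level say? The saddle point carries a barrier of 68.1 kcal/mol in electronic energy above the separated molecules at B3LYP-D3(BJ)/def2-SVP in the gas phase. Where do the products end up? For the three separate products the calculation finds a reaction energy of 50.5 kcal/mol in electronic energy between the separate, relaxed molecules of the two sides at B3LYP-D3(BJ)/def2-SVP in the gas phase.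

What is the result with the same basis set and the level named without the D3(BJ) term? Here comes a barrier of 73.1 kcal/mol in electronic energy above the separated molecules at B3LYP/def2-SVP//B3LYP-D3(BJ)/def2-SVP in the gas phase. As for the difference, set against B3LYP-D3(BJ)/def2-SVP, B3LYP/def2-SVP//B3LYP-D3(BJ)/def2-SVP raises the barrier, counted from the separated molecules, by 5.0 kcal/mol, both in electronic energy in the gas phase. The products then stand at a reaction energy of 48.9 kcal/mol in electronic energy between the separate, relaxed molecules of the two sides at B3LYP/def2-SVP//B3LYP-D3(BJ)/def2-SVP in the gas phase.

Next in line are the two levels with the other basis set. What does the first of them give? The single points yield a barrier of 81.5 kcal/mol in electronic energy above the separated molecules at M06-2X/def2-TZVP//B3LYP-D3(BJ)/def2-SVP in the gas phase. In comparison, set against B3LYP-D3(BJ)/def2-SVP, M06-2X/def2-TZVP//B3LYP-D3(BJ)/def2-SVP raises the barrier, counted from the separated molecules, by 13.3 kcal/mol, both in electronic energy in the gas phase. For the products the computed value is a reaction energy of 51.2 kcal/mol in electronic energy between the separate, relaxed molecules of the two sides at M06-2X/def2-TZVP//B3LYP-D3(BJ)/def2-SVP in the gas phase.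

And the remaining level? Its answer is a barrier of 80.4 kcal/mol in electronic energy above the separated molecules at ωB97M-V/def2-TZVP//B3LYP-D3(BJ)/def2-SVP in the gas phase. Beside it stands a reaction energy of 50.2 kcal/mol in electronic energy between the separate, relaxed molecules of the two sides at ωB97M-V/def2-TZVP//B3LYP-D3(BJ)/def2-SVP in the gas phase. What is the distance to the starting value? Set against B3LYP-D3(BJ)/def2-SVP, ωB97M-V/def2-TZVP//B3LYP-D3(BJ)/def2-SVP raises the barrier, counted from the separated molecules, by 12.2 kcal/mol, both in electronic energy in the gas phase.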